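The step as drawn is `[CH:9]#[N+:5][CH2-:3].c1cc(C[C:1]#[CH:6])co1>>c1cc(C[C:1]2=[CH:6][CH2:3][N:5]=[CH:9]2)co1`.

One reactant is a chain of three heavy atoms. C9 carries one hydrogen and is joined by a triple bond to N5, which bears the formal positive charge. N5 is joined in turn to C3, a methylene end with the formal negative charge. The other reactant is a terminal alkyne. C6 is the alkyne carbon that keeps a hydrogen, and its triple-bonded neighbour C1 carries a methylene group that links it to a furan ring. That furan ring and its methylene link are drawn alike on both sides of the arrow.

As drawn, from left to right, this step is a 1,3-dipolar cycloaddition of a nitrile ylide to an alkyne.

Two bonds form, C9-C1 and C3-C6. C1-C6 and N5-C9 are each drawn triple on the left of the arrow and double on the right. The product holds a new five-membered ring with one nitrogen in it, and it carries no formal charges. In that ring C3 is a methylene group standing between C6 and N5, and C9 keeps its hydrogen.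

For all that comes now, energies are given in electronic energy at B3LYP-D3(BJ)/def2-SVP in the gas phase and a barrier is counted from the complex of the two partners, unless something else is named. Bond orders are Wiberg bond orders in the IAO basis and charges are IAO charges.

Where on the path does the transition state lie? In the calculation, the transition state lies at 26% of the stretch of the path in which the bonds change. The atoms to look at there are C9 and C1 on one side of the new ring, C3 and C6 on the other. 26% of the way along the stretch of the path in which the bonds change, the electronic energy at B3LYP-D3(BJ)/def2-SVP in the gas phase lies 12.1 kcal/mol above the complex of the two partners; C9-C1 measures 2.43 Å (bond order 0.21), C3-C6 measures 2.47 Å (0.22).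

How high is the climb to that point? The calculation gives a barrier of 12.1 kcal/mol in electronic energy above the complex of the two partners at B3LYP-D3(BJ)/def2-SVP in the gas phase. Beside it stands a barrier of 13.2 kcal/mol in electronic energy above the complex of the two partners at ωB97M-V/def2-TZVP//B3LYP-D3(BJ)/def2-SVP in the gas phase.

By bond order, how far along is the transition state? Computed over the two new bonds, the two forming bonds have made 20% of their change in bond order at the transition state, on average: by that measure (under 40% early, over 60% late) it is early; where it lies on the way, in per cent of the stretch, is another measure.

Which of the two new bonds has come further at the transition state? At the transition state, C3-C6 and C9-C1 are about equally far along.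

Do the two bonds change together or one after the other? Along the path C3-C6 and C9-C1 change together. Each has its own midpoint: C9-C1 is half changed at 51% of the stretch of the path in which the bonds change, and C3-C6 is half changed at 47% of that stretch. Along the path the bonds change in one stage.

The last point to look at concerns the same four atoms, C9 with C1 and C3 with C6. 96% of the way along the stretch of the path in which the bonds change, the electronic energy at B3LYP-D3(BJ)/def2-SVP in the gas phase lies 71.9 kcal/mol below the complex of the two partners; C9-C1 measures 1.60 Å (bond order 1.00), C3-C6 measures 1.68 Å (0.96).

From the point at 96% of that stretch the energy has 14.9 kcal/mol yet to fall to the minimum at the product end of the path. The step as a whole has a -86.8 kcal/mol reaction energy in electronic energy between the minima at the two ends of the path at B3LYP-D3(BJ)/def2-SVP in the gas phase.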